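Student: How high is the barrier for this silicon shift, and how much does the number depend on the level of theory?

Tutor: Start with the bonds in `C1CCC([SiH2:6][CH2:2][C:9]#[N:5])C1>>C1CCC([SiH2:6][N:5]=[C:9]=[CH2:2])C1`: Si6-N5 has to form and Si6-C2 has to break. As drawn, from left to right, this step is a 1,3 shift of silicon from carbon to nitrogen in alpha-silyl nitriles. Now read the rest of the two structures. Si6 carries two hydrogens and a five-membered carbon ring, and that ring is drawn alike on both sides. On the left, C2 is a methylene carbon between Si6 and C9, and C9 is the carbon of the cyano group, tied to N5 by a triple bond. On the right, N5 holds Si6, C9 is doubly bonded to both of its neighbours, and C2 is a methylene end. C2-C9 rises to a double bond, and C9-N5 is drawn triple on the left and double on the right.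

The saddle point and the minima on both sides were optimised at B3LYP-D3(BJ)/def2-SVP in the gas phase, and every other level here is a single point on those structures. That leaves plain questions. How high is the saddle point at the level of its own geometry? What do the other levels give for it? What do they give for the two ends of the path? And how far does each barrier differ from the first?

Unless something else is named, an energy here is an electronic energy at B3LYP-D3(BJ)/def2-SVP in the gas phase and a barrier is counted from the minimum at the reactant end of the path. For the passage of Si6 onto N5, the calculation finds a barrier of 54.3 kcal/mol at B3LYP-D3(BJ)/def2-SVP in the gas phase, in electronic energy, above the minimum at the reactant end of the path. A single point on the same structures brings a barrier of 54.3 kcal/mol at B3LYP/6-31G(d)//B3LYP-D3(BJ)/def2-SVP in the gas phase, in electronic energy, above the minimum at the reactant end of the path. The next single point brings a barrier of 53.2 kcal/mol at M06-2X/6-311+G(d,p)//B3LYP-D3(BJ)/def2-SVP in the gas phase, in electronic energy, above the minimum at the reactant end of the path.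

Now the two ends of the path. The step carries a 7.4 kcal/mol reaction energy at B3LYP-D3(BJ)/def2-SVP in the gas phase, in electronic energy, between the minima at the two ends of the path. The first single point brings a 9.1 kcal/mol reaction energy at B3LYP/6-31G(d)//B3LYP-D3(BJ)/def2-SVP in the gas phase, in electronic energy, between the minima at the two ends of the path. The second brings a 10.3 kcal/mol reaction energy at M06-2X/6-311+G(d,p)//B3LYP-D3(BJ)/def2-SVP in the gas phase, in electronic energy, between the minima at the two ends of the path.

Now set each single-point barrier beside the barrier of the geometry's own level. Set against B3LYP-D3(BJ)/def2-SVP, B3LYP/6-31G(d)//B3LYP-D3(BJ)/def2-SVP moves the barrier, counted from the minimum at the reactant end of the path, by 0.0 kcal/mol: the two values count as about the same; both barriers are in electronic energy in the gas phase. Then the second single point. Set against B3LYP-D3(BJ)/def2-SVP, M06-2X/6-311+G(d,p)//B3LYP-D3(BJ)/def2-SVP lowers the barrier, counted from the minimum at the reactant end of the path, by 1.1 kcal/mol; both barriers are in electronic energy in the gas phase.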